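`C[C:6](C#N)=[N+:7]=[N-:4].Cl[C:3]#[CH:5]`

C6 of the diazo compound `C[C:6](C#N)=[N+:7]=[N-:4]` carries a methyl group and a cyano group, and the alkyne `Cl[C:3]#[CH:5]` carries a chlorine atom on C3 and one hydrogen on C5. The reaction as drawn is `C[C:6](C#N)=[N+:7]=[N-:4].Cl[C:3]#[CH:5]>>C[C@@:6]1(C#N)[N:7]=[N:4][C:3](Cl)=[CH:5]1`. As drawn, from left to right, this step is a 1,3-dipolar cycloaddition of a diazo compound to an alkyne.

The diazo compound contributes the chain of C6, N7 and N4: C6 is joined to N7 by a double bond, and N7 is joined to N4 by a second double bond. Formal charges are drawn on the two nitrogens, plus on the central N7 and minus on the terminal N4, while C6 carries none. N7 is bonded to C6 and N4 alone, and N4 has N7 as its single neighbour. The cyano group is attached to C6 through its own carbon. Both groups of the diazo compound therefore stand directly on a reacting atom. The alkyne contributes C3 and C5, joined by a triple bond. Two bonds form, both between the two molecules. C6-C5 forms, joining the substituted carbon of the diazo compound to the hydrogen-bearing end of the alkyne. N4-C3 forms, joining the terminal nitrogen to the chlorine-bearing end. In the same step, C6-N7 drops to a single bond and C5-C3 drops to a double bond. N7-N4 is drawn as a double bond on both sides of the arrow, and the product carries no formal charges. The product has a new five-membered ring of C6, N7, N4, C3 and C5. C6 now bears four different neighbours, the methyl group, the cyano group, N7 and C5, and the drawing fixes one configuration at that centre.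

Both barriers count from the separated molecules, at B3LYP-D3(BJ)/def2-SVP in the gas phase, with geometries and harmonic frequencies of that level; in this class two molecules meet at the saddle point. Vibrations keep half a quantum each even at absolute zero: the zero-point energy; its change on the way to the saddle point goes into the barrier. This reaction's barrier: 14.3 kcal/mol in electronic energy, 14.9 kcal/mol with zero-point energy; the correction is +0.6 kcal/mol. Over 227 counted reactions of the class: a median of +0.8 kcal/mol, +0.5 kcal/mol to +1.2 kcal/mol for four in five. What to try on a further reaction of the class: add 0.8 kcal/mol, allow a margin of 0.4 kcal/mol; at least four cases in five stayed inside that. Here: 14.3 kcal/mol plus 0.8 kcal/mol makes 15.1 kcal/mol, against 14.9 kcal/mol computed: 0.2 kcal/mol apart, inside the margin.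

How often such an estimate holds was counted on some computed cases of the class; for further cases it may hold less often.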